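Bonds to make from the azide `CS(=O)(=O)[N:9]=[N+:2]=[N-:3]` and the enol ether `CO/[CH:1]=[CH:5]/C`: N9 and N3 each need a new bond to carbon, and the two carbons on offer are C1, which carries the methoxy group, and C5, which carries the methyl group. There are two ways to pair them. Nothing breaks outright in the drawing: C1-C5 drops to a single bond, and N9-N2 drops to a single bond, whichever pairing is taken.

Pairing one is `CS(=O)(=O)[N:9]=[N+:2]=[N-:3].CO/[CH:1]=[CH:5]/C>>CO[C@H:1]1[N:3]=[N:2][N:9](S(C)(=O)=O)[C@@H:5]1C`. Here N9-C5 forms and N3-C1 forms; this is the methoxy-bearing carbon at terminal nitrogen path, and it ends at `CO[C@H]1N=NN(S(C)(=O)=O)[C@@H]1C`. Pairing two is `CS(=O)(=O)[N:9]=[N+:2]=[N-:3].CO/[CH:1]=[CH:5]/C>>CO[C@@H:1]1[N:9](S(C)(=O)=O)[N:2]=[N:3][C@H:5]1C`. Here N9-C1 forms and N3-C5 forms; this is the methoxy-bearing carbon at substituted nitrogen path, and it ends at `CO[C@H:1]1[C@H:5](C)[N:3]=[N:2][N:9]1S(C)(=O)=O`. Each product is a five-membered ring made of C1, C5, N9, N2 and N3, with the sulfonyl group on N9. The difference between them: N9 is bonded to C5 in one product and to C1 in the other, and the methoxy group sits on the ring carbon attached to that nitrogen only in the second.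

Open questions for later me. At each transition state, how far have the new bonds come, and do they keep pace? How high is each barrier? What tells the two transition states apart?

By bond order is meant the Wiberg bond order in the IAO basis, by charge the IAO charge, at B3LYP-D3(BJ)/def2-SVP. Start with the methoxy-bearing carbon at terminal nitrogen path. Its reacting atoms form a ring of five atoms at the transition state. There, the two forming bonds have made 35% of their change in bond order on average at the transition state of the methoxy-bearing carbon at terminal nitrogen path. On pace, N3-C1 and N9-C5 are about equally far along at the transition state of the methoxy-bearing carbon at terminal nitrogen path. Now the methoxy-bearing carbon at substituted nitrogen path, again with a ring of five reacting atoms at its transition state. In this case the two forming bonds have made 29% of their change in bond order on average at the transition state of the methoxy-bearing carbon at substituted nitrogen path. On pace, N3-C5 is further along than N9-C1 at the transition state of the methoxy-bearing carbon at substituted nitrogen path. As for position along the path, the transition state is early in both paths.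

Now for the energies: what follows is electronic energy at ωB97M-V/def2-TZVP on geometries from B3LYP-D3(BJ)/def2-SVP in the gas phase, with each barrier counted from the separated molecules, wherever nothing else is named. Taking the paths in the order drawn, from the methoxy-bearing carbon at terminal nitrogen path to the methoxy-bearing carbon at substituted nitrogen path the barrier in electronic energy above the separated molecules at ωB97M-V/def2-TZVP//B3LYP-D3(BJ)/def2-SVP in the gas phase goes down by 6.7 kcal/mol, from 21.4 kcal/mol to 14.7 kcal/mol. The verdict for this pair: the methoxy-bearing carbon at substituted nitrogen path is favoured over the methoxy-bearing carbon at terminal nitrogen path, of the paths computed. The geometry level gets its own line: the barrier in electronic energy above the separated molecules at B3LYP-D3(BJ)/def2-SVP in the gas phase on the methoxy-bearing carbon at terminal nitrogen path, 13.0 kcal/mol, is higher than that on the methoxy-bearing carbon at substituted nitrogen path, 7.4 kcal/mol. For the products, the reaction energy in electronic energy between the separate, relaxed molecules of the two sides at ωB97M-V/def2-TZVP//B3LYP-D3(BJ)/def2-SVP in the gas phase on the methoxy-bearing carbon at substituted nitrogen path, -33.2 kcal/mol, is lower than that on the methoxy-bearing carbon at terminal nitrogen path, -29.9 kcal/mol.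

Back to the transition states, one quantity at a time. On the balance between the new bonds, the synchronicity at the transition state of the methoxy-bearing carbon at terminal nitrogen path, 0.97, is larger than that at the transition state of the methoxy-bearing carbon at substituted nitrogen path, 0.61. On their mean progress, the mean share of their change in bond order that the two forming bonds have made at the transition state of the methoxy-bearing carbon at substituted nitrogen path, 29%, is smaller than that at the transition state of the methoxy-bearing carbon at terminal nitrogen path, 35%.

Then the charges, atom by atom. At the terminal nitrogen, the charge on N3 at the transition state of the methoxy-bearing carbon at terminal nitrogen path, -0.14 e, and that at the transition state of the methoxy-bearing carbon at substituted nitrogen path, -0.13 e, are about the same. For the carbons, the calculation has C1 with a charge of 0.07 e at the transition state of the methoxy-bearing carbon at terminal nitrogen path and C5 with a charge of -0.12 e. The other path has C1 with a charge of 0.13 e at the transition state of the methoxy-bearing carbon at substituted nitrogen path and C5 with a charge of -0.15 e. At the nitrogen with the sulfonyl group, the charge on N9 at the transition state of the methoxy-bearing carbon at terminal nitrogen path, -0.48 e, is more positive than that at the transition state of the methoxy-bearing carbon at substituted nitrogen path, -0.54 e.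

Does the charge on N9 at the transition state go along with the barrier here?

In this pair the lower barrier in electronic energy above the separated molecules at ωB97M-V/def2-TZVP//B3LYP-D3(BJ)/def2-SVP in the gas phase goes with the more negative charge on N9 at the transition state.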